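Bonds to make and break in `FC(F)(F)[C:2]([CH:8]=[CH2:5])=[O:4].C1[CH:9]=[CH:3]1>>FC(F)(F)[C:2]1=[CH:8][CH2:5][C@@H:9]2C[C@@H:3]2[O:4]1`: C5-C9 and O4-C3 form, and the four others that change keep their atoms joined, each going to a new order. The step drawn here, read from left to right, is a hetero-Diels-Alder reaction of a heterodiene with an alkene.

The heterodiene is `[CH2:5]=[CH:8][C:2](=[O:4])C(F)(F)F`, a vinyl ketone. Along its chain, C5 is the terminal methylene carbon of the vinyl group, C8 is the vinyl carbon with one hydrogen, C2 is the carbonyl carbon and O4 is the carbonyl oxygen. C2 also bears the trifluoromethyl group, the one substituent on the chain. The alkene is `[CH:3]1=[CH:9]C1`, cyclopropene: C9 and C3 are the two doubly bonded ring carbons, each with one hydrogen, and the third ring atom is an unlabelled methylene carbon joined to both.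

In the heterodiene, C5-C8 drops to a single bond, C2-O4 drops to a single bond, and C8-C2 rises to a double bond. In the alkene, C9-C3 drops to a single bond. At the saddle point the reacting atoms form a ring of six atoms, and the shape there is exo.

The product `FC(F)(F)[C:2]1=[CH:8][CH2:5][C@@H:9]2C[C@@H:3]2[O:4]1` carries a new six-membered ring of O4, C2, C8, C5, C9 and C3, fused to the intact three-membered ring along C9-C3. C3 now bears the ring oxygen, C9 bears the methylene carbon C5, and the trifluoromethyl group stays on C2, now a vinylic carbon joined to O4.

Gas phase, electronic energies, barriers from the separated molecules; the geometries come from B3LYP-D3(BJ)/def2-SVP. This step's barrier reads 12.2 kcal/mol at M06-2X/def2-TZVP and 12.4 kcal/mol at ωB97M-V/def2-TZVP, a move by +0.2 kcal/mol. For that change the class's median is +0.4 kcal/mol over 153 steps computed alike; eight of ten lie between 0.0 kcal/mol and +0.8 kcal/mol; this step lies inside that span. A small median move, +0.4 kcal/mol: on a next step of this class computed alike allow for 0.4 kcal/mol around the barrier at M06-2X/def2-TZVP with the median added: so near the sum came to the barrier at ωB97M-V/def2-TZVP in eight of ten or more of these steps. For this step too the sum came within the allowance: 12.6 kcal/mol, 0.2 kcal/mol from its barrier at ωB97M-V/def2-TZVP.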